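On seeing `CCC` beside `[H]/N=C\CC`, the forecaster thought that nothing in the two structures would make this step easy. What has to be known before that thought is worth anything? To begin with, which bonds change. The labelled reaction is `C[CH2:5][CH3:3].[H]/N=[CH:9]\[CH2:4]C>>C[CH:5]=[CH2:3].C[CH3:4].N=[CH2:9]`. Between the reactants and the products C3-H3 breaks and C4-H3 forms. In the same way C5-H5 breaks and C9-H5 forms. The single bond C4-C9 breaks. The reacting atoms form a ring of six atoms at the saddle point, and three products stand on the other side: `C=CC`, `CC` and `C=N`.

The forecaster reasoned that both hydrogens would come from carbons with no group nearby to help. It reasoned that the imine nitrogen would offer no support to the breaking carbon-carbon bond. The forecaster argued that three bonds would have to be given up before the new ones could repay the cost, so the barrier should stand above that of ordinary six-centre processes. The forecaster judged that dehydrogenating the alkane would cost more than the cleavage of the carbon-carbon bond returns, so it expected a late transition state. It expected the breaking bond from C3 to H3 to be well stretched, and it expected the new bond from H3 to C4 to be only a little longer than a finished one. The forecaster pictured the two hydrogen transfers as roughly synchronous.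

How long are the changing bonds at the saddle point? The calculation gives C4-H3 at 1.69 Å and C9-H5 at 1.24 Å and C3-H3 at 1.20 Å and C5-H5 at 1.45 Å and C4-C9 at 2.35 Å at the transition state. Lengths alone do not tell what share of its change a bond has made, and a convention is needed for that: bond orders are Wiberg bond orders in the IAO basis and charges are IAO charges, at B3LYP-D3(BJ)/def2-SVP on the data set's geometries. On the hydrogen H3: C3-H3 stands at 28% of its change in bond order at the transition state, and C4-H3 stands at 26% of its change in bond order. On the hydrogen H5: C5-H5 stands at 63% of its change in bond order, and C9-H5 stands at 64% of its change in bond order. On the carbon-carbon bond: C4-C9 stands at 68% of its change in bond order. How do the two transfers stand against each other? At the transition state, C5-H5 is further along than C3-H3, and at the transition state, C4-H3 is less advanced than C9-H5. The two hydrogen transfers are thus less synchronous than the forecaster pictured. Over the whole ring, the several forming and breaking bonds have made 50% of their change in bond order on average at the transition state, and the calculation gives a synchronicity of 0.77 at the transition state.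

How high is the saddle point, and what is the convention of the energies? Here barriers are counted from the separate reactants, each as the data set optimised it on its own; unless something else is named they are given in electronic energy, in the gas phase, at B3LYP-D3/TZVP. The RGD1 data set reports no path followed from this saddle point at a DFT level; it assigned the saddle point to this reaction with a trained classifier; the energies, at B3LYP-D3/TZVP, are the set's own, and the bond orders and charges are ours, at B3LYP-D3(BJ)/def2-SVP on the set's geometries. The calculation gives a 104.1 kcal/mol barrier in electronic energy at B3LYP-D3/TZVP in the gas phase (above the separate reactants, each as the data set optimised it on its own). For the two sides it gives a reaction energy in electronic energy at B3LYP-D3/TZVP in the gas phase (between the molecules of the two sides, each as the data set optimised it on its own) that comes to 26.0 kcal/mol. For the way back it gives a reverse barrier in electronic energy at B3LYP-D3/TZVP in the gas phase (above the separate products, each as the data set optimised it on its own) that comes to 78.1 kcal/mol.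

Now the forecast, item by item. On the barrier: the blind forecast of 78.0 kcal/mol for the barrier in electronic energy at B3LYP-D3/TZVP in the gas phase (above the separate reactants, each as the data set optimised it on its own) came out 26.1 kcal/mol too low. On the position of the transition state: the blind forecast that the transition state would be late does not hold: the transition state is central. On the forming bond to H3: the blind forecast of 1.42 Å for C4-H3 at the transition state came out 0.27 Å too short. On the breaking bond to H3: the forecast of 1.40 Å for C3-H3 came out 0.20 Å too long.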